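Start with the groups that sit next to the metal in this step: `[CoH:4]<-1(<-[P:5](C)(C)C)(<-[C-]#[O+])(<-[CH:1](=[CH2:3]1)COc1c(C(c2cccnc2)=O)cccc1Cl)<-[C-]#[O+]>>[Co:4](<-[C-]#[O+])(<-[C-]#[O+])(<-[P:5](C)(C)C)[C@H:1]([CH3:3])COc1c(Cl)cccc1C(=O)c1cnccc1`. What do you find on the cobalt? The ligands on Co4 at the start include trimethylphosphine and two carbon monoxide ligands. Beside them you see H4 bonded to Co4 and the alkene C1-C3 held side-on, with C1 carrying an aryloxymethyl arm whose chlorinated ring bears a pyridyl ketone. The drawing shows an insertion of an alkene into a cobalt-hydrogen bond that gives the branched alkyl. What changes along the way? C3-H4 forms while Co4-H4 and Co4-C3 turn into an agostic contact. The drawing omits it, but at the end H4 and C3 are still held by Co4, an agostic contact. On Co4, P5 starts opposite H4, and at the end it stands beside H4. The alkene starts turned across the bond from Co4 to H4 and must line up on the way. The coordinates and energies were taken from OrbMol v2, which is a neural network potential; OrbMol v2 aims to copy ωB97M-V/def2-TZVPD, and a small network taught at this level on like steps corrected energies and geometries alike. The complex was computed as a singlet at all three points.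

The forecaster was given the structures, the type of step, the method and a remark on the start, and no number. The forecaster read the start as a crowded cobalt centre with its electron shell full and the alkene lying in one plane with the carbonyls. It reasoned that turning the alkene until C3 eclipsed H4 would cost back-donation from the metal, as the carbonyls compete for the same electrons, and it judged this cost a large part of the barrier. It expected the strongly donating phosphine to make the hydride richer and more mobile, which would help the migration. It also weighed the arm on C1, which had to stay on the metal and press against the phosphine and the carbonyls, adding some steric strain, while the electron-withdrawing oxygen on that arm slightly favoured cobalt at C1. The forecaster recalled that hydride shifts on late first-row metals tend to be easy, the spherical orbital of hydrogen overlapping in many directions, and it settled on a modest barrier. It pictured the saddle point as a tight arrangement already resembling an agostic alkyl, with H4 still firmly held by the metal and C3-H4 well formed but still long. It expected the product then to relax toward a hydrogen-bridged contact.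

Gas-phase electronic energy is meant, counted from the starting form. The computation returns a climb of 8.0 kcal/mol to the saddle point. The path was followed from a single starting conformer. The guess of 12.0 kcal/mol for the barrier was 4.0 kcal/mol too high. End minus start comes to 0.5 kcal/mol, and the two count as level. How far has H4 travelled toward C3? At the top C3-H4 is 1.64 Å, at the finish 1.16 Å. The forecast of 1.72 Å for C3-H4 in the transition structure lay 0.08 Å too long. And how firmly does the metal keep H4? At the outset Co4-H4 is 1.46 Å, at the top 1.49 Å, at the finish 1.75 Å. On Co4-H4 at the saddle point the forecaster named 1.52 Å, which is 0.03 Å too long. What about C3 on the metal? Co4-C3 measures 2.11 Å at the top, against 2.06 Å at the outset and 2.20 Å at the finish. And C1? At the top Co4-C1 is 2.06 Å, at the finish 1.95 Å. What of the alkene itself? C1-C3 is 1.40 Å at the outset, 1.40 Å at the top and 1.50 Å at the finish. How does the core look at the top? The angle C1-Co4-H4 measures 87° at the top, and the angle Co4-H4-C3 measures 84° at the top. The electronic energies include no zero-point energy, while a hydrogen moves in this step. Forms with the ligands rearranged were not computed. No other reactive group of the molecule was examined. Which carbon ends on cobalt was set by the drawing and not found by the calculation.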